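What can be read off `CC(=O)N/[CH:6]=[CH:1]/[O:4][CH2:7]/[CH:3]=[CH:5]/C` before any number is known? C6 carries the acetamido nitrogen and is doubly bonded to C1. C1 is joined to the ether oxygen O4, and O4 to the methylene carbon C7. C7 is attached to C3, and C3 is doubly bonded to C5, which bears a methyl group. The product is `CC(=O)N[C@@H:6]([C@H:5](C)[CH:3]=[CH2:7])[CH:1]=[O:4]`. Comparing the two drawings, C6-C5 forms and O4-C7 breaks. C1-O4 rises to a double bond, which makes C1 an aldehyde carbon, and C7-C3 rises to a double bond, which leaves a vinyl group with a methylene end. C6-C1 drops to a single bond, and C3-C5 drops to a single bond. The reacting atoms form a ring of six atoms at the transition state, in a chair shape.

What would one say from the drawings alone? The forecaster reasoned that the nitrogen lone pair on C6 should make C6 push harder toward C5 (a mistaken premise, since that lone pair enriches the far alkene carbon, C1) and bring the barrier down, and that the acetyl group would dampen this. It thought that the methyl group on C5 would get in the way of the new bond a little, and that it would also stabilise the allylic fragment. On balance it expected a barrier somewhat below that of the unsubstituted parent. On timing, the forecaster pictured the allyl part as turning cation-like and the enol ether part as turning enolate-like, so that the carbon-oxygen bond should stretch ahead of the new carbon-carbon bond. It expected a transition state midway along the path and a single pass with no intermediate.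

A sceptic needs definitions before trusting any figure. On bonding, by bond order is meant the Wiberg bond order in the IAO basis. On energies, energies are given in electronic energy at B3LYP-D3(BJ)/def2-SVP in the gas phase, unless something else is named, and a barrier is counted from the minimum at the reactant end of the path.

Where do the two bonds of the drawing stand on the reactant side of the summit? In the calculation, at 26% of the stretch of the path in which the bonds change the electronic energy at B3LYP-D3(BJ)/def2-SVP in the gas phase is 19.3 kcal/mol above the minimum at the reactant end of the path, with C6-C5 at 2.58 Å (bond order 0.14), O4-C7 at 1.86 Å (0.55).

How high is the summit itself? The path passes over a barrier of 21.2 kcal/mol in electronic energy above the minimum at the reactant end of the path at B3LYP-D3(BJ)/def2-SVP in the gas phase. A second functional on the same geometry yields a barrier of 28.3 kcal/mol in electronic energy above the minimum at the reactant end of the path at ωB97M-V/def2-TZVP//B3LYP-D3(BJ)/def2-SVP in the gas phase. As to the height, the blind forecast of 25.0 kcal/mol for the barrier in electronic energy above the minimum at the reactant end of the path at B3LYP-D3(BJ)/def2-SVP in the gas phase lies 3.8 kcal/mol over the calculated value.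

Where on the path does that summit lie? The transition state comes at 40% of the stretch of the path in which the bonds change. The blind forecast that the transition state would be central holds: judged by how far the bond changes have come, the transition state is central.

The next thing to look at is the product side, with the same two distances in view. There, at 74% of the stretch of the path in which the bonds change the electronic energy at B3LYP-D3(BJ)/def2-SVP in the gas phase is 11.6 kcal/mol above the minimum at the reactant end of the path, with C6-C5 at 2.01 Å (bond order 0.64), O4-C7 at 2.41 Å (0.07).

Which of the two bonds moves when? For the new bond, C6-C5 reaches half of its change at 61% of the stretch of the path in which the bonds change, and for the ether bond, O4-C7 reaches half of its change at 31% of that stretch. Turning to the sequence: the blind forecast that O4-C7 would change before C6-C5 along the path holds: along the path C6-C5 lags behind O4-C7.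

One question is left, whether anything interrupts the passage. On the form of the path, the forecast that the path would run in one stage holds: the path has a single stage.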